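`CC[C:2](=[O:1])/[CH:3]=[C:7](/C)[O:6][C:9](=O)c1ccc(Cl)cc1>>CC/[C:2]([O:1][C:9](=O)c1ccc(Cl)cc1)=[CH:3]/[C:7](C)=[O:6]`

`CC[C:2](=[O:1])/[CH:3]=[C:7](/C)[O:6][C:9](=O)c1c(F)c(F)c(F)c(F)c1F>>CC/[C:2]([O:1][C:9](=O)c1c(F)c(F)c(F)c(F)c1F)=[CH:3]/[C:7](C)=[O:6]`

As drawn, from left to right, either reaction is a 1,5-shift of an acyl group between the two oxygens of an enol ester of a 1,3-dicarbonyl compound.

The single change between the two structures is the aromatic ring on C9. The 4-chlorophenyl member has a chlorine on the ring carbon opposite the one attached to C9. The pentafluorophenyl member has fluorine on all five of the ring carbons that are free to carry a substituent. The rest of the drawing is common to both.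

Each reactant is an enol ester with a ketone in the same chain. C2 carries an ethyl group and the carbonyl oxygen O1. C2 is bonded to C3, a carbon with one hydrogen, and C3 is double-bonded to C7. C7 carries a methyl group and O6, and O6 is the ester oxygen bonded to the carbonyl carbon C9.

In both reactions, O1-C9 forms and O6-C9 breaks. C2-C3 rises to a double bond and C7-O6 rises to a double bond, while O1-C2 drops to a single bond and C3-C7 drops to a single bond.

The ring is attached directly to C9, the carbon that changes its oxygen partner. The ring is therefore next to a reacting atom, and the chlorine or fluorine atoms are further off.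

Each product is an isomer of its reactant and is again an enol ester. Its ester oxygen is now O1, on the ethyl-bearing C2, and C7 is a methyl ketone.

For either member a barrier is the height above the reactant at its lowest located minimum; one set of geometries, from B3LYP-D3(BJ)/def2-SVP, serves both levels; every barrier below is an electronic energy in the gas phase; at 1.0 kcal/mol or less a gap counts as too close to call.

The barriers at B3LYP-D3(BJ)/def2-SVP are 15.4 kcal/mol for the 4-chlorophenyl member and 12.9 kcal/mol for the pentafluorophenyl member; between the two lies a gap of 2.5 kcal/mol, the pentafluorophenyl member being the lower.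

The 4-chlorophenyl member comes to a barrier of 16.2 kcal/mol at ωB97M-V/def2-TZVP, the pentafluorophenyl member to one of 13.8 kcal/mol; the pentafluorophenyl member's is the lower by 2.4 kcal/mol.

The barriers move by +0.8 kcal/mol for the 4-chlorophenyl member and by +0.9 kcal/mol for the pentafluorophenyl member between B3LYP-D3(BJ)/def2-SVP and ωB97M-V/def2-TZVP; taken as the pentafluorophenyl member's barrier less the 4-chlorophenyl member's, the gap is -2.5 kcal/mol at B3LYP-D3(BJ)/def2-SVP and -2.4 kcal/mol at ωB97M-V/def2-TZVP, a move of 0.1 kcal/mol.

Across 311 counted pairs of 235 reactions in this class, a gap moves by 0.4 kcal/mol in the median where a barrier moves by 1.9 kcal/mol (sizes alone), and by 0.8 kcal/mol or less in eight pairs of ten; of the 175 pairs whose gap is called at B3LYP-D3(BJ)/def2-SVP, the order at ωB97M-V/def2-TZVP is the same in 146, the reverse in none and too close to call in 29; this pair is among those counted.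

Where a further pair of the class comes in, the gap at ωB97M-V/def2-TZVP is usually found within 0.8 kcal/mol of the gap at B3LYP-D3(BJ)/def2-SVP; against a gap's 0.4 kcal/mol, a barrier's own median move is 1.9 kcal/mol: twice as much or more; what is counted is what the change of level does to a pair's gap, not the error of either level.

For this pair the gap's move is 0.1 kcal/mol: within the 0.8 kcal/mol that covers eight cases of ten; the pair's order holds: the pentafluorophenyl member has the lower barrier at B3LYP-D3(BJ)/def2-SVP and at ωB97M-V/def2-TZVP.

How often such an estimate holds was counted on some computed cases of the class; for further cases it may hold less often.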